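Student: How far along its path does the saddle point of `c1coc(-c2cc[n:2][c:8]([N:3]=[N+:6]=[N-:9])c2)n1>>c1coc(-c2cc[n:2]3[n:9][n:6][n:3][c:8]3c2)n1` lie, and where does that stand among steps of its kind?

Tutor: Let us start with the bonds, by their labels. One bond has to be made, N2-N9, and none has to be broken outright: N3 stays attached to both C8 and N6, and N6 stays attached to N9 on both sides of the arrow. The molecule on the left is a pyridine ring with N2 as its ring nitrogen. C8, a neighbour of N2 in that ring, bears an azide group, a chain of three nitrogens running N3, N6, N9. The molecule on the right is a fused pair of rings: the six-membered ring of the pyridine shares the atoms N2 and C8 with a five-membered ring made of N2, N9, N6, N3 and C8.

The step drawn here, read from left to right, is an azide-tetrazole ring closure.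

Now let us walk through the step atom by atom. N9 is the end of the chain and N2 lies next to the atom that carries the chain, so the new bond closes a ring. On the left, N9 has one neighbour, N6; on the right it has two, N6 and N2. N2 goes from two neighbours to three: C8, a ring carbon and N9. C8-N3 is drawn as a single bond on the left and gains double-bond character in the new ring. As drawn on the left, N6 carries a formal positive charge and N9 a formal negative charge; the structure on the right carries no formal charges.

What else stands near these atoms? N2 bears no substituent on the left. Its other ring neighbour is a carbon bearing hydrogen, and so is the other ring neighbour of C8. One atom further along from C8 stands the ring carbon that carries an oxazole ring, and that carbon lies opposite N2 across the pyridine. The oxazole is attached through its carbon between oxygen and nitrogen, and it is drawn alike on both sides of the arrow.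

Energies are electronic, at B3LYP-D3(BJ)/def2-SVP in the gas phase, counted from the minimum at the reactant end of the path; how far a bond has come means the share made of its change in Wiberg bond order between the path's two ends. 20.5 kcal/mol is the barrier, +0.7 kcal/mol the reaction energy. At the saddle point N2-N9 measures 1.99 Å (bond order 0.44). The 382 steps of its class, computed alike, have a median of 36% for how far the forming bond has come at the saddle point, and eight of ten lie between 23% and 39%; here it is 36%: this step lies inside that span. Halved at the median of their reaction energies, +0.9 kcal/mol, these steps show a median of 25% at the saddle points of the half with the lower reaction energies and of 38% in the other half: in this class the bonds have come less far at the saddle points of the steps with the lower reaction energies; this step is of the half with the lower reaction energies. Over 87 classes computed alike the classes' saddle points lie at a median of 27% in the most downhill third of the classes, by their median reaction energies (-107.9 kcal/mol to -31.5 kcal/mol), of 39% in the middle third and of 51% in the third at the uphill end (-9.5 kcal/mol to +39.7 kcal/mol); this step's class, at +0.9 kcal/mol, stands in the last third; for related steps textbooks know this direction, the more downhill the earlier the saddle point, as the Hammond postulate. In this step's class the bonds have come within 13 points of the class's median in eight of ten or more of the steps: so much to allow for on a next step of the class; less far the lower that next step's reaction energy. On the same geometries the more reliable ωB97M-V/def2-TZVP gives this step a reaction energy of -4.7 kcal/mol. In electronic energy the step is therefore downhill, not uphill. At ωB97M-V/def2-TZVP the median reaction energy for this step's class would be about -5 kcal/mol in place of +0.9 kcal/mol, so over half of the steps counted for it are downhill, not uphill.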